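`C[C:4](CCCCCN)=[O:6].[RuH:3]1<-2<-3<-4<-5<-6(<-[NH:5](CC[O]1)C)<-[cH]1[cH]2[c]3(C)[cH]6[cH]4[c]51C(C)C`

The organic partner is a methyl ketone whose other carbonyl substituent is a chain ending in an amino group. It enters as a separate molecule held beside a ruthenium complex, with its carbonyl group, C4 bonded to O6, unattached to Ru3. The step reads `C[C:4](CCCCCN)=[O:6].[RuH:3]1<-2<-3<-4<-5<-6(<-[NH:5](CC[O]1)C)<-[cH]1[cH]2[c]3(C)[cH]6[cH]4[c]51C(C)C>>C[C@H:4](CCCCCN)[OH:6].[Ru:3]1<-2<-3<-4<-5<-6([O]CC[N:5]1C)<-[cH]1[c]6([cH]2[cH]5[c]4([cH]13)C(C)C)C`. The drawing shows a transfer of two hydrogens, one from ruthenium and one from nitrogen, to a carbonyl group. By the drawing, C4-H3 and O6-H5 form, and Ru3-H3 and N5-H5 break. OrbMol v2 (a neural network potential) gave both energies and geometries. At the start Ru3 carries cymene and an amino alkoxide. Directly on Ru3 sit the hydride H3, the amine nitrogen N5, which bears H5 and a methyl group, and the alkoxide oxygen. That oxygen and N5 are linked by an ethylene bridge, closing a five-membered ring with Ru3.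

The forecaster had the drawing, the kind of step, the method and a note on the starting form, and no number. The forecaster judged that the arene stayed a spectator and, by donating strongly, made the hydride on Ru3 quite nucleophilic. It reasoned that the alkoxide arm kept the ring rigid and held N5-H5 alongside Ru3-H3, giving a six-membered outer-sphere arrangement with the carbonyl group off the metal throughout. It expected O6 to accept a hydrogen bond from H5 while C4 sat over H3, and it mistakenly judged the plain dialkyl ketone less electrophilic than an aryl ketone (conjugation normally makes the aryl ketone the less electrophilic one), with the remote amino chain adding little. It reasoned that a hydrogen-bonded start left a modest barrier, with hydride movement leading and proton transfer lagging. It expected a fairly late saddle point for the hydride, which still stayed near the metal while Ru3-H3 stretched only slightly. It reasoned that the strong new bonds to hydrogen offset the losses at metal, nitrogen and carbonyl, and it expected a slightly uphill step ending in an unsaturated metal amide and a secondary alcohol.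

OrbMol v2 approximates ωB97M-V/def2-TZVPD, and a small network trained at that level on similar steps corrected the electronic energies. The two drawn molecules make up a single complex at the start and at the end. Gas-phase electronic energy is meant, measured from the starting minimum. The path passes over a saddle point 16.9 kcal/mol above the start. The barrier is counted from a single arrangement and conformer of the partners, and a lower one is not ruled out. The end lies 4.7 kcal/mol above the start. The end complex faces a barrier that comes to 12.2 kcal/mol for the way back. The electronic energies include no zero-point energy, and a hydrogen moves in this step. In that end complex the ketone has become a secondary alcohol, with C4 a stereocentre, and Ru3 retains the arene, N5 and the alkoxide oxygen.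

At the saddle point, Ru3, H3, C4, O6, H5 and N5 make up the six-membered ring of the transfer. The hydride still bridges metal and carbon at the transition state, nearer to carbon, while the proton is on the move. At the transition state C4-H3 stands at 1.22 Å, and Ru3-H3 is 1.92 Å in the transition state. At the transition state O6-H5 is 1.33 Å, and at the saddle point N5-H5 stands at 1.18 Å. The angle Ru3-H3-C4 measures 150° in the transition state, and the angle N5-H5-O6 is 169° at the saddle. Ru3-N5 is 2.11 Å in the transition state, and O6-C4 is 1.33 Å in the transition state. Bond lengths at the start and the end are left out, as too few were checked. The path runs through to the alcohol, and it is less sure that no ion pair, with the hydride alone moved, lies on the way behind a saddle point of its own.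

The forecast can now be set beside these figures. On the barrier the forecaster offered 9.0 kcal/mol, which is 7.9 kcal/mol too low. For the end minus the start the guess came to 3.0 kcal/mol, 1.7 kcal/mol too low. For C4-H3 at the saddle the guess stood at 1.60 Å, 0.38 Å too long. The guess for Ru3-H3 at the saddle point, 1.74 Å, was 0.18 Å too short.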